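`N#CC[N:8]=[N+:2]=[N-:6].CO[CH:3]=[CH2:9]`

Which bonds have to be made and which broken here, and between which of the atoms N8, C3, N6 and C9? Start from the reaction as drawn: `N#CC[N:8]=[N+:2]=[N-:6].CO[CH:3]=[CH2:9]>>CO[C@@H:3]1[N:8](CC#N)[N:2]=[N:6][CH2:9]1`. As drawn, from left to right, this step is a 1,3-dipolar cycloaddition of an azide to an alkene.

What do you have on the left? The azide is a chain of three nitrogens, N8, N2 and N6, with a formal plus on N2 and a formal minus on N6. The alkene is methyl vinyl ether, with C3 doubly bonded to C9. What is new on the right? N8-C3 forms, and N6-C9 forms. Which bonds are gone? None is lost outright in the drawing. C3-C9 drops to a single bond, and N8-N2 drops to a single bond. The product is a triazoline: a ring of five atoms, C3, N8, N2, N6 and C9, with a double bond between N2 and N6 and no formal charges. What sits at the reacting atoms? N8 carries a methylene group bearing the cyano group, and N6 carries no substituent. C3 carries the methoxy group and one hydrogen, and in the product it is a stereocentre, drawn as a single configuration. C9 is the end of the alkene, with two hydrogens.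

The geometries come from B3LYP-D3(BJ)/def2-SVP and stay the same at both levels; each reaction energy is taken between the separate, relaxed molecules of the two sides; the energies are electronic, in the gas phase. This step's reaction energy is -30.1 kcal/mol at M06-2X/def2-TZVP and -32.9 kcal/mol at ωB97M-V/def2-TZVP: the reaction energy shifts by -2.8 kcal/mol. In this class, with 636 steps counted, the median shift is -3.4 kcal/mol, with eight of ten between -4.0 kcal/mol and -2.8 kcal/mol; among those counted, this step lies at the upper end of that span. Given a further step of the class, the estimate of the reaction energy at ωB97M-V/def2-TZVP is the value at M06-2X/def2-TZVP less 3.4 kcal/mol, with a margin of 0.6 kcal/mol, that span's farthest reach from its median; the margin tells how well the one level can stand in for the other in this class, not how accurate either is. On this step: -30.1 kcal/mol less 3.4 kcal/mol gives -33.5 kcal/mol; at ωB97M-V/def2-TZVP the calculation gives -32.9 kcal/mol, a gap of 0.6 kcal/mol, inside the margin.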